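Two groups sit on the reacting ring of `C[c:6]1[n:7][n:9][n:5](-c2cccc(-c3ccc(Br)cc3)c2)[n:1]1`: a methyl group on C6 and an aryl group on N5. The reaction as drawn is `C[c:6]1[n:7][n:9][n:5](-c2cccc(-c3ccc(Br)cc3)c2)[n:1]1>>C[C:6]#[N+:1][N-:5]c1cccc(-c2ccc(Br)cc2)c1.[N:7]#[N:9]`. As drawn, from left to right, this step is a loss of dinitrogen from a 2,5-disubstituted tetrazole to a nitrile imine.

The ring has five members, one carbon and four nitrogens, running C6, N7, N9, N5, N1 and back to C6. C6 stands between N7 and N1, and N5 stands between N9 and N1. N7, N9 and N1 carry no substituent. The aryl group on N5 is a phenyl ring joined to N5 through one of its carbons. At the meta position from that carbon it bears a second phenyl ring, and this second ring carries bromine para to the link between the two rings. Neither phenyl ring has a bond on the list of those that change.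

Two bonds break, C6-N7 and N5-N9. These are the two ring bonds that tie the pair N7 and N9 to the rest of the ring. The pair leaves as dinitrogen, `[N:7]#[N:9]`, drawn with a triple bond between N7 and N9. The other product, `C[C:6]#[N+:1][N-:5]c1cccc(-c2ccc(Br)cc2)c1`, is an open chain of C6, N1 and N5 in that order. In it C6 keeps the methyl group and is drawn with a triple bond to N1, N1 bears a formal positive charge, and N5 keeps the aryl group and bears a formal negative charge.

Both barriers are electronic energies in the gas phase, counted from the reactant at its lowest located minimum, on geometries from B3LYP-D3(BJ)/def2-SVP. From M06-2X/def2-TZVP to ωB97M-V/def2-TZVP this step's barrier goes from 45.2 kcal/mol to 46.5 kcal/mol: by +1.3 kcal/mol. Among the 125 steps of its class computed alike the median move is +1.2 kcal/mol; between +0.7 kcal/mol and +1.9 kcal/mol lie eight of ten: this step lies inside that span. A next step of this class computed alike: its barrier at M06-2X/def2-TZVP plus the class's median, give or take 0.7 kcal/mol, is what to expect at ωB97M-V/def2-TZVP: it held in eight of ten or more of these steps. On this step itself 45.2 kcal/mol with the median added gives 46.4 kcal/mol, 0.1 kcal/mol from the 46.5 kcal/mol at ωB97M-V/def2-TZVP: within that allowance.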